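Here are the two partners as drawn, and we read off what sits on the reacting atoms: `[C@@H]1(C[N:9](CCCc2[nH]nnn2)CCN1)C(=O)O.C([CH2:2][Br:5])=C>>C=C[CH2:2][N@@+:9]1(CCCc2nnn[nH]2)CCN[C@@H](C(=O)O)C1.[Br-:5]`. The substrate has a six-membered ring with two nitrogens. N9 is one of them; it bears two ring carbons and a propyl chain that ends in a tetrazole ring. The other ring nitrogen carries a hydrogen, and the carbon next to it bears the carboxylic acid. On the allyl bromide, C2 is a methylene group between a vinyl group and Br5. Two bonds change: N9-C2 forms and C2-Br5 breaks. In the product N9 carries a positive formal charge, and Br5 stands alone as bromide.

What happens here is a halide displacement at carbon by a tertiary amine.

What would we look for in these structures? The forecaster reasoned that turning two neutral partners into two ions should cost energy. It expected the vinyl group beside C2 to stabilise that carbon at the transition state. The forecaster thought bromide a good leaving group with a weak carbon bond. It argued that the flexible tether could bring the acidic tetrazole or the acid group toward the departing bromine. The forecaster judged N9 hindered and expected that to work against these helpers. It expected the forming bond at the saddle point to be noticeably longer than in the product. It expected the carbon-bromine bond there to be stretched beyond its reactant length.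

Now we draw the saddle point on the board. Take the forming bond: the computed structure shows N9-C2 measuring 1.98 Å at the transition state, beside an N9-C2 length of 1.52 Å at the path's end.

The blind forecast of 2.10 Å for N9-C2 at the transition state came out 0.12 Å too long.

For the leaving group, we put a C2-Br5 distance of 1.96 Å in the path's first minimum next to a C2-Br5 distance of 2.56 Å at the saddle.

The guess of 2.50 Å for C2-Br5 came out 0.06 Å too short.

The three reacting atoms make an angle N9-C2-Br5 of 165° at the transition state.

How far have the two bonds changed? Bond orders (Wiberg) and charges are from GFN2-xTB. We read N9-C2 with a bond order of 0.36 at the transition state and C2-Br5 with a bond order of 0.44.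

Which partner gives electrons? The substrate has given up charge at the saddle point, and the allyl bromide has taken up charge at the saddle point.

That leaves the height of the step.

Both energies and geometries were taken from OrbMol v2 (a neural network potential).

Gas-phase electronic energy is meant, counted from the two partners' complex, if nothing else is said.

The climb comes out as a 24.6 kcal/mol barrier. The path began from a single starting conformer.

The blind guess of 16.0 kcal/mol for the barrier came out 8.6 kcal/mol too low. The potential was fitted to ωB97M-V/def2-TZVPD.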